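Let us start with what the forecaster could see, and what not. It saw the drawn structures, the list of bonds that change and the question asked; it saw no number from any calculation. You can read the same things off the drawing: `C=C[CH:3]=C.C[C:4](=O)[NH2:5]>>C=C[C:3](=C)[C:4](C)=O.[NH3:5]`. To fix the names, partner A is `C=C[CH:3]=C`, which bears C3 and H3, and partner B is `C[C:4]([NH2:5])=O`, which bears C4 and N5. Two bonds form, C4-C3 and N5-H3. Two bonds break, C3-H3 and C4-N5. The four reacting atoms close a ring of four atoms at the transition state.

How did the reasoning go from there? The forecaster pictured a hydrogen handed from carbon to nitrogen across an almost square arrangement. It reasoned that orbitals would overlap poorly in such a square, and that the vinylic bond to hydrogen should be costly to break. The forecaster argued that the amide would add to the cost, since the nitrogen lone pair should have to leave its partnership with the carbonyl group. In the forecaster's view the diene would lend no electronic help. A very high barrier was therefore expected. For the geometry, the forecaster thought the hydrogen should lie roughly midway between carbon and nitrogen, and it reasoned that it would sit slightly closer to nitrogen. The forecaster judged that the bonds would change in one synchronous motion, and it expected a central transition state.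

Now to the optimised saddle point, beginning with the hydrogen. Where does it sit? On the carbon side you start from C3-H3 at 1.10 Å at the reactant end of the path, and the saddle point has C3-H3 at 1.57 Å at the transition state. The forecast of 1.40 Å for C3-H3 was 0.17 Å too short. On the nitrogen side the calculation finds N5-H3 at 1.17 Å, on the way to N5-H3 at 1.02 Å at the product end of the path. Regarding that distance, the blind forecast of 1.35 Å for N5-H3 at the transition state was 0.18 Å too long. The two heavy-atom bonds complete the ring, with C4-C3 at 2.20 Å and C4-N5 at 1.60 Å.

What moves in the imaginary mode? The structure has a single imaginary frequency of 1353i cm-1. Within it, of the stretching of the four forming and breaking bonds in the imaginary mode, C3-H3 makes up 66%, and of the stretching of the four forming and breaking bonds in the imaginary mode, N5-H3 makes up 33%.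

How high is the climb? A word on conventions comes in here: the level is ωB97M-V/def2-TZVP//B3LYP-D3(BJ)/def2-SVP in the gas phase and the energies are given in electronic energy, unless something else is named; a barrier is counted from the complex of the two partners. Splitting the cost between the molecules, the electronic distortion energy of partner B at B3LYP-D3(BJ)/def2-SVP in the gas phase, 26.4 kcal/mol, is smaller than that of partner A, 51.0 kcal/mol. Against this stands an electronic interaction energy of -6.5 kcal/mol between the two distorted partners at the transition state at B3LYP-D3(BJ)/def2-SVP in the gas phase. For the climb itself you get a barrier in electronic energy above the complex of the two partners at ωB97M-V/def2-TZVP//B3LYP-D3(BJ)/def2-SVP in the gas phase that comes to 80.1 kcal/mol. The blind forecast of 65.0 kcal/mol for the barrier in electronic energy above the complex of the two partners at ωB97M-V/def2-TZVP//B3LYP-D3(BJ)/def2-SVP in the gas phase was 15.1 kcal/mol too low. The two ends of the path are separated by a reaction energy in electronic energy between the minima at the two ends of the path at ωB97M-V/def2-TZVP//B3LYP-D3(BJ)/def2-SVP in the gas phase that comes to 10.5 kcal/mol.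

How far have the bonds come at the top? You need one more convention: the charges are IAO charges and the bond orders are of Wiberg's kind, in the IAO basis, at B3LYP-D3(BJ)/def2-SVP. For the hydrogen's two bonds, C3-H3 has made 73% of its change in bond order at the transition state, and N5-H3 has made 60% of its change in bond order. For the bonds at C4, C4-C3 has made 33% of its change in bond order, and C4-N5 has made 39% of its change in bond order. By this measure the forecast of a synchronous motion does not hold: the hydrogen's bonds are well ahead of those at C4. Over the whole ring, on average the four forming and breaking bonds stand at 51% of their change in bond order. As for the position of the saddle point on the path, the blind forecast that the transition state would be central holds: the transition state is central.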